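The forecaster could see the structures, the bonds that change, the level, the medium and what was asked; it could see no number of the calculation. The reaction as drawn is `N#Cc1cccc([C:3]2=[C:2](C(F)(F)F)[C@H:6]3CC[C@@H:7]2[C:4]3=[O:9])c1>>N#Cc1cccc([C:3]2=[CH:7]CC[CH:6]=[C:2]2C(F)(F)F)c1.[C-:4]#[O+:9]`. The step drawn here, read from left to right, is a cheletropic loss of carbon monoxide from a cyclic ketone to a diene. The reactant is a bridged cyclic ketone: a six-membered carbon ring spanned by a carbonyl bridge of one carbon. C4 carries O9 and is joined to both C6 and C7. C3 bears the aryl ring with its cyano group, and C2 bears the trifluoromethyl group. C6-C4 and C7-C4 break, and C4 leaves with O9 as `[C-]#[O+]`. In the same step C6-C2 and C3-C7 rise to double bonds, while C2-C3 drops to a single bond.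

The forecaster expected a strong driving force from the conjugated diene that forms and from the stable carbon monoxide that departs. The aryl conjugation in the emerging diene should lower the barrier, and the stretching of two carbon-carbon bonds should still cost energy. The forecaster reasoned that both bridge bonds would break in one event. It also reasoned that the aryl group on C3 would favour early growth of the new double bond to C7, so that C7-C4 should end up the longer bridge bond at the transition state. The trifluoromethyl group on C2 should slow electron flow toward C6 and add to that asymmetry. Both bonds should be stretched past a normal single bond yet stop short of separation, so the forecaster judged the transition state to be central.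

How far do the bridge bonds stretch in the calculation? The path starts with C6-C4 at 1.55 Å at the reactant end of the path and C7-C4 at 1.55 Å. The optimised saddle structure has C6-C4 at 2.11 Å at the transition state. The forecast of 2.05 Å for C6-C4 is 0.06 Å shorter than the calculated value and counts as a hit. The partner bridge bond comes with C7-C4 at 2.08 Å. The forecast of 2.25 Å for C7-C4 is 0.17 Å longer than the calculated value. C6-C4 at the transition state, 2.11 Å, and C7-C4, 2.08 Å, are about the same.

Lengths alone leave the bonding open, and the next question is how the electrons stand at this point. Bond orders are Wiberg bond orders in the IAO basis and charges are IAO charges, at B3LYP-D3(BJ)/def2-SVP. The two bridge bonds have a C6-C4 bond order of 0.39 at the transition state and a C7-C4 bond order of 0.40. Within the ring the calculation has a C6-C2 bond order of 1.37, a C3-C7 bond order of 1.35 and a C2-C3 bond order of 1.33. The departing carbonyl unit has a C4-O9 bond order of 2.25. Its carbon carries a charge of 0.40 e on C4 at the reactant end of the path and a charge of 0.20 e on C4 at the transition state. How far have the breaking bonds come? C6-C4 has covered 57% of the way to its product bond order, and C7-C4 has covered 56% of the way to its product bond order. On average the two breaking bonds stand at 57% of their change in bond order. Concerning the position of the saddle point on the path, the blind forecast that the transition state would be central holds: the transition state is central. At the transition state, C6-C4 and C7-C4 are about equally far along. Along the path C6-C4 and C7-C4 change together, and the path has a single stage.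

The energies remain. Barriers are counted from the reactant at its lowest located minimum; unless something else is named they are given in electronic energy, in the gas phase, at ωB97X-D/def2-TZVP//B3LYP-D3(BJ)/def2-SVP. The overall change comes to a reaction energy of 10.2 kcal/mol in electronic energy between the separate, relaxed molecules of the two sides at ωB97X-D/def2-TZVP//B3LYP-D3(BJ)/def2-SVP in the gas phase. The forecast of a strong driving force does not hold in electronic energy at this level, where the step is uphill. How high is the climb to the saddle point? The calculation has a barrier of 39.9 kcal/mol in electronic energy above the reactant at its lowest located minimum at ωB97X-D/def2-TZVP//B3LYP-D3(BJ)/def2-SVP in the gas phase. The blind forecast of 20.0 kcal/mol for the barrier in electronic energy above the reactant at its lowest located minimum at ωB97X-D/def2-TZVP//B3LYP-D3(BJ)/def2-SVP in the gas phase lies 19.9 kcal/mol under the calculated value.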